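How far has the ring's carbon-oxygen bond stretched by the time this molecule reaches its saddle point? I start with the drawing: `N#Cc1cccc([C@@H:1]2[CH:8]=[CH:7][O:9]2)c1>>N#Cc1cccc(/[CH:1]=[CH:8]\[CH:7]=[O:9])c1`. On the left I count a four-membered ring of C1, C8, C7 and O9. C1 bears one hydrogen and a benzene ring, and that benzene ring carries a cyano group in the meta position. C7 and C8 share the ring's double bond. O9 links C7 to C1. On the right the ring is gone and the chain is open.

The step drawn here, read from left to right, is a four-electron ring opening of a 2H-oxete.

Now I list the changes. O9-C1 breaks. O9-C7 rises to a double bond. C8-C1 rises to a double bond. C7-C8 drops to a single bond. One bond breaks, and none forms. I have three questions. How stretched is the breaking bond at the saddle point? How far have the other three bonds gone? Does the oxygen end take up charge as it leaves C1?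

I take the length first. The calculation has O9-C1 at 1.48 Å at the reactant end of the path and O9-C1 at 2.06 Å at the transition state.

For the bond orders I need the definition: the charges are IAO charges and the bond orders are of Wiberg's kind, in the IAO basis, at B3LYP-D3(BJ)/def2-SVP. The breaking bond carries an O9-C1 bond order of 0.45 at the transition state. O9-C1 stands at 55% of its change in bond order.

Next, the two bonds heading for double-bond status. The optimised saddle point has an O9-C7 bond order of 1.39 and a C8-C1 bond order of 1.21. The old ring double bond shows a C7-C8 bond order of 1.51.

Now the charges. The oxygen end has a charge of -0.37 e on O9 at the reactant end of the path and a charge of -0.43 e on O9 at the transition state. The carbon end has a charge of 0.11 e on C1 at the reactant end of the path and a charge of 0.10 e on C1 at the transition state.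

Where does this point lie between the two ends? This is a central transition state. I also check the path itself: the path has a single stage.

That leaves the energy. Unless something else is named, an energy here is an electronic energy at ωB97M-V/def2-TZVP on geometries from B3LYP-D3(BJ)/def2-SVP in the gas phase, and a barrier is counted from the reactant at its lowest located minimum. How high is the climb? It comes out as a 29.9 kcal/mol barrier in electronic energy above the reactant at its lowest located minimum at ωB97M-V/def2-TZVP//B3LYP-D3(BJ)/def2-SVP in the gas phase. Where does the step end? For the ring and the open chain, the calculation has a reaction energy in electronic energy between the separate, relaxed molecules of the two sides at ωB97M-V/def2-TZVP//B3LYP-D3(BJ)/def2-SVP in the gas phase that comes to -22.1 kcal/mol.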